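What barrier does the step `[H]/N=C(\N)[N:5](N)[O:4][CH3:3]>>[H]/N=C(\N)[N+:5](N)([O-:4])[CH3:3]` carry, and what margin goes with that figure on a further step of its class? C3-N5 has to be made and C3-O4 has to be broken. A class here gathers steps in which the same bonds change; in this step a carbon-nitrogen bond forms and a carbon-oxygen bond breaks; its fellow members are steps that start from one molecule, from two public data sets, recomputed here. The sorting looks at the changing bonds and at which of them share an atom, at nothing beyond in the molecule; the members hold up to 10 non-hydrogen atoms.

The reactant is one neutral molecule, `[H]/N=C(\N)[N:5](N)[O:4][CH3:3]`. Its central carbon bears no label and carries three nitrogens: an imine nitrogen with one hydrogen, joined by a double bond; an amino group; and N5. This central carbon and its three nitrogens make up a guanidine skeleton. N5 is the reacting nitrogen, with three single bonds: to the central carbon, to the nitrogen of a second amino group, and to O4. It has no formal charge. O4 has two single bonds, to N5 and to C3, and also has no formal charge. C3 is a methyl carbon with three hydrogens, and C3-O4 is its one bond to a heavier atom. The reacting atoms N5, O4 and C3 form an open chain, and the reactant has no ring. The product, `[H]/N=C(\N)[N+:5]([CH3:3])(N)[O-:4]`, is an amine oxide. Its new bond is C3-N5, which places the methyl group on N5. N5 now bears a formal positive charge, and O4, bonded to N5 alone, bears a formal negative charge.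

Measured from the minimum at the reactant end of the path, the two barriers share one level, B3LYP-D3(BJ)/def2-SVP, which also gave geometries and harmonic frequencies; the gas counts as ideal, 1 atm, 298.15 K; in this class one molecule passes through the saddle point. Three terms lead from the electronic barrier to the free energy of activation: zero-point energy, thermal enthalpy, and minus the temperature times the entropy, each as a change. In free energy the barrier of this step reads 70.6 kcal/mol, in electronic energy 73.0 kcal/mol: they differ by the correction, -2.4 kcal/mol. Taken alone the entropy term amounts to -0.3 kcal/mol; with one molecule, translation is kept and rotation nearly so, and what changes is vibration. 111 steps counted for the class: a median correction of -1.6 kcal/mol, four in five between -2.4 kcal/mol and -0.5 kcal/mol; this step's correction lies at the lower end of that range. Taking 1.6 kcal/mol off the electronic barrier of each of these steps gave the one in free energy to within 1.1 kcal/mol in at least four cases in five: the margin to keep. Applied here the rule yields 71.4 kcal/mol, the calculation 70.6 kcal/mol; that leaves 0.8 kcal/mol, which is inside the margin.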